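Start with the drawing, and with the groups on the reacting atoms: `C1CC([C:4](/[CH:6]=[CH:8]\[CH:9]=[CH2:7])=[O:3])C1>>C1CC([C:4]2=[CH:6][CH:8]=[CH:9][CH2:7][O:3]2)C1`. As drawn, from left to right, this step is a 6 pi electrocyclic ring closure.

What do you have on the left? The molecule `[CH2:7]=[CH:9]/[CH:8]=[CH:6]\[C:4](=[O:3])C1CCC1` is a ketone: O3 is doubly bonded to C4, and C4 carries no hydrogen. The two other neighbours of C4 are C6 and a cyclobutane ring, a four-membered carbon ring joined to C4 through one of its carbons. That ring has none of its bonds among those that change. From C4 runs an unbranched chain of four carbons, C6, C8, C9 and C7, with one double bond between C6 and C8 and another between C9 and C7. C6, C8 and C9 each bear one hydrogen, and C7 is a methylene end bearing two. Look at the double bond between C6 and C8: as drawn, C4 and C9 stand on the same side of it.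

Which atoms have to meet? Follow the run O3, C4, C6, C8, C9, C7 to its two ends, the oxygen O3 and the methylene carbon C7. There the new bond C7-O3 forms. One bond forms and none breaks. What becomes of the others? C4-O3 drops to a single bond, C8-C6 drops to a single bond, and C7-C9 drops to a single bond. C6-C4 rises to a double bond, and C9-C8 rises to a double bond.

And what is new in `[CH:8]1=[CH:9][CH2:7][O:3][C:4](C2CCC2)=[CH:6]1`? A six-membered ring with one oxygen in it, O3 now bonded to both C4 and C7. C4 keeps the cyclobutane ring, and C7 keeps its two hydrogens.

On geometries from B3LYP-D3(BJ)/def2-SVP throughout: electronic energies in the gas phase, with barriers from the reactant at its lowest located minimum. 22.4 kcal/mol at B3LYP/def2-SVP, 20.9 kcal/mol at B3LYP-D3(BJ)/def2-SVP: this step's barrier moves by -1.5 kcal/mol between the two. Among the 171 steps of its class computed alike the median move is -1.5 kcal/mol; between -3.3 kcal/mol and -1.0 kcal/mol lie eight of ten: this step lies inside that span. In eight of ten or more of these steps the class's median, added to the barrier at B3LYP/def2-SVP, gave the barrier at B3LYP-D3(BJ)/def2-SVP to within 1.8 kcal/mol: on a next step of the class computed alike allow for that much. For this step too the sum came within the allowance: 20.9 kcal/mol, 0.0 kcal/mol from its barrier at B3LYP-D3(BJ)/def2-SVP.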